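Bonds to make and break in `[BH3-:3][NH3+:6].FC[CH:1]=[O:5]>>[BH2:3][NH2:6].FC[CH2:1][OH:5]`: H6-O5 and H3-C1 form, H6-N6 and B3-H3 break. The step drawn here, read from left to right, is a transfer of two hydrogens from an amine borane to a carbonyl group.

The amine borane is `[BH3-:3][NH3+:6]`, with boron B3 joined directly to nitrogen N6. B3 carries three hydrogens, H3 among them, and is drawn with a formal negative charge. N6 also carries three hydrogens, H6 among them, and is drawn with a formal positive charge. B3 and N6 are the only heavy atoms in this molecule, and neither end has a substituent. The carbonyl partner is the aldehyde `[O:5]=[CH:1]CF`. Its carbonyl carbon C1 is double-bonded to oxygen O5 and carries one hydrogen of its own and a fluoromethyl group. O5 is bonded to C1 alone. The fluorine stands on the carbon next to C1, and neither that carbon nor the fluorine is part of any bond that changes.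

The labels tell which hydrogen goes where. H3 leaves boron for the carbonyl carbon: B3-H3 breaks and H3-C1 forms. H6 leaves nitrogen for the carbonyl oxygen: H6-N6 breaks and H6-O5 forms. In the same step, C1-O5 drops to a single bond. The two hydrogens start on neighbouring atoms, B3 and N6, and end on neighbouring atoms, C1 and O5.

The products are `[BH2:3][NH2:6]`, a neutral molecule with two hydrogens each on B3 and N6, and the alcohol `[OH:5][CH2:1]CF`, whose new hydroxyl group is O5 with the former H6 and whose C1 now bears the former H3 beside its original hydrogen.

Gas phase, electronic energies, barriers from the complex of the two partners; the geometries come from B3LYP-D3(BJ)/def2-SVP. From the separated molecules this step's barrier at B3LYP/def2-SVP reads 0.4 kcal/mol; they first bind to a complex 7.9 kcal/mol below them, and from that complex the barriers here are counted. Keep basis-set superposition in mind: with a double-zeta basis, partners that sit close use each other's basis functions, so the complex and the saddle point both come out a few kcal/mol too low relative to the separated molecules. From B3LYP/def2-SVP to B3LYP-D3(BJ)/def2-SVP this step's barrier goes from 8.3 kcal/mol to 7.2 kcal/mol: by -1.1 kcal/mol. Eight of ten of the 155 steps of its class computed alike show a move between -2.3 kcal/mol and -0.7 kcal/mol, with a median of -1.3 kcal/mol: this step lies inside that span. Add the class's median to a barrier at B3LYP/def2-SVP: in eight of ten or more of these steps the sum lay within 1.0 kcal/mol of the barrier at B3LYP-D3(BJ)/def2-SVP; on a next step of the class allow for as much. For this step too the sum came within the allowance: 7.0 kcal/mol, 0.2 kcal/mol from its barrier at B3LYP-D3(BJ)/def2-SVP; with nothing added the two barriers lie 1.1 kcal/mol apart; this step is itself among the 155 steps counted.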